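The forecaster could see the drawn structures, the bonds that change and the question put to it; it could see no computed number. The reaction as drawn is `C/[N+:2]([CH2-:9])=[CH:3]\c1ccc(F)cc1.C[CH:4]=[CH2:1]>>C[N:2]1[CH2:9][C@H:4](C)[CH2:1][C@H:3]1c1ccc(F)cc1`. The step drawn here, read from left to right, is a 1,3-dipolar cycloaddition of an azomethine ylide to an alkene. Partner A is `[CH2-:9]/[N+:2](C)=[CH:3]/c1ccc(F)cc1`, which bears N2, C3 and C9, and partner B is `[CH2:1]=[CH:4]C`, which bears C1 and C4.

Read from the structures, partner A is a chain of three heavy atoms, C3, N2 and C9, with N2 in the middle. N2 carries a methyl group and the formal positive charge. C9 is an unsubstituted methylene end with the formal negative charge, and C3 carries the fluorophenyl group and a drawn double bond to N2. Partner B has a drawn double bond between C1 and C4: C1 is the terminal carbon and C4 carries the methyl group. Two bonds form, C3-C1 and C9-C4. The atoms C3, N2, C9, C4 and C1 make up a five-membered ring in the product, where C3-N2 and C1-C4 have each dropped to a single bond.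

The forecaster reasoned that nothing would break beyond the pi bonds, so the step should be strongly exothermic. The forecaster concluded that the transition state should be early, with both forming bonds still long. The forecaster judged partner A to be a very reactive dipole because its frontier-orbital gap to an ordinary alkene should be small. Partner B would bring no activation, so the barrier should stay above that of an electron-poor alkene. The methyl group on C4 was thought to add some resistance at the C9-C4 end. The forecaster guessed one figure for the barrier above the complex of the two partners.

The two ends of the new ring were expected to differ. The forecaster thought that C3 would be slightly less nucleophilic because the aryl group delocalized charge. C1 would be open to approach as the bare terminal carbon, so C3-C1 should be somewhat the shorter bond at the transition state. C9 was thought to be the most nucleophilic carbon of partner A. It would still have to reach the methyl-bearing C4, so C9-C4 should be the longer bond at that point.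

The energy scale comes next: what follows is electronic energy at ωB97M-V/def2-TZVP on geometries from B3LYP-D3(BJ)/def2-SVP in the gas phase, with each barrier counted from the complex of the two partners, wherever nothing else is named. In the calculation, on the geometries optimised at B3LYP-D3(BJ)/def2-SVP, the saddle point's and those of the minima on both sides, the barrier in electronic energy above the complex of the two partners in the gas phase comes to 3.0 kcal/mol at B3LYP-D3(BJ)/def2-SVP, 3.6 kcal/mol at M06-2X/6-311+G(d,p), 1.5 kcal/mol at PBE0-D3(BJ)/def2-SVP, 4.3 kcal/mol at ωB97X-D/6-311+G(d,p) and 3.6 kcal/mol at ωB97M-V/def2-TZVP. The blind forecast of 12.5 kcal/mol for the barrier in electronic energy above the complex of the two partners at ωB97M-V/def2-TZVP//B3LYP-D3(BJ)/def2-SVP in the gas phase was 8.9 kcal/mol too high. Reaching the saddle-point shape costs each partner energy, and the electronic distortion energy of partner B at B3LYP-D3(BJ)/def2-SVP in the gas phase, 4.3 kcal/mol, is smaller than that of partner A, 6.0 kcal/mol. The two distorted partners then meet with an electronic interaction energy of -12.6 kcal/mol between the two distorted partners at the transition state at B3LYP-D3(BJ)/def2-SVP in the gas phase. Over the step as a whole, the calculation arrives at a -66.3 kcal/mol reaction energy at ωB97M-V/def2-TZVP//B3LYP-D3(BJ)/def2-SVP in the gas phase, in electronic energy, between the minima at the two ends of the path.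

The ring of the product carries C3-C1 measuring 1.55 Å at the product end of the path and C9-C4 measuring 1.56 Å. For the aryl-bearing end, the optimised saddle point has C3-C1 measuring 2.47 Å at the transition state. The forecast of 2.22 Å for C3-C1 was 0.25 Å too short. The methyl-bearing end has C9-C4 measuring 2.43 Å. The forecast of 2.34 Å for C9-C4 was 0.09 Å too short, which counts as a hit.

How far the bonds have changed is a question of electron distribution: charges are IAO charges and bond orders are Wiberg bond orders in the IAO basis, at B3LYP-D3(BJ)/def2-SVP. The saddle point has C3-C1 with a bond order of 0.24 at the transition state and C9-C4 with a bond order of 0.26. The bonds within the two partners appear as C3-N2 with a bond order of 1.27, C1-C4 with a bond order of 1.67 and C9-N2 with a bond order of 1.32. Between the partners, partner A has given up 0.10 e of charge at the transition state, and partner B has taken up 0.10 e of charge at the transition state. The computed structure has a synchronicity of 0.94 at the transition state, and at the transition state, C9-C4 and C3-C1 are about equally far along. Along the path the bonds change in one stage. On average the two forming bonds stand at 23% of their change in bond order at the transition state. The blind forecast that the transition state would be early holds: this is an early transition state.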